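A: Start with the left side of `CO[C:4]1=[C:7](O[Si](C)(C)C)[CH2:1][C:3](=O)[O:9][CH2:8]1>>CO[C:4]([C:7](O[Si](C)(C)C)=[CH2:1])=[CH2:8].O=[C:3]=[O:9]`. C4 carries a methoxy group and C7 a trimethylsilyloxy group, and a double bond joins those two atoms.

B: And the neighbours?

A: C1 is a methylene between C7 and the carbonyl carbon C3. C8 is a methylene between C4 and the ring oxygen O9. The ring has six atoms.

B: What changes?

A: C1-C3 and C8-O9 break. C1-C7 rises to a double bond, C4-C8 rises to a double bond, C7-C4 drops to a single bond, and O9-C3 rises to a double bond. The right side holds a diene and carbon dioxide. The step drawn here, read from left to right, is a retro-hetero-Diels-Alder loss of carbon dioxide from a 3,6-dihydro-2-pyranone to a diene.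

B: What would one expect from the structures alone?

A: The forecaster reasoned that the two pi donors on C4 and C7 would ease the barrier. The forecaster reasoned that two strong sigma bonds would still have to break for only partial return from the pi system. The forecaster expected carbon dioxide and the conjugated diene to repay the two broken sigma bonds. It expected the products to lie below the reactant.

B: Which number do we call the barrier?

A: Barriers are counted from the reactant at its lowest located minimum; unless something else is named they are given in electronic energy, in the gas phase, at ωB97M-V/def2-TZVP//B3LYP-D3(BJ)/def2-SVP. The saddle point lies at a barrier of 36.6 kcal/mol in electronic energy above the reactant at its lowest located minimum at ωB97M-V/def2-TZVP//B3LYP-D3(BJ)/def2-SVP in the gas phase. The blind forecast of 37.0 kcal/mol for the barrier in electronic energy above the reactant at its lowest located minimum at ωB97M-V/def2-TZVP//B3LYP-D3(BJ)/def2-SVP in the gas phase came out 0.4 kcal/mol too high, which counts as a hit.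

B: What does zero-point energy change?

A: Zero-point energy is the vibrational energy that a molecule keeps even in its lowest state. Counting it gives a barrier of 34.7 kcal/mol in electronic energy with zero-point energy above the reactant at its lowest located minimum at ωB97M-V/def2-TZVP//B3LYP-D3(BJ)/def2-SVP in the gas phase. Going from electronic energy to electronic energy with zero-point energy at B3LYP-D3(BJ)/def2-SVP in the gas phase lowers the barrier, counted from the reactant at its lowest located minimum, by 1.9 kcal/mol.

B: And enthalpy?

A: Next comes a barrier of 34.5 kcal/mol in enthalpy above the reactant at its lowest located minimum at ωB97M-V/def2-TZVP//B3LYP-D3(BJ)/def2-SVP in the gas phase.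

B: Free energy?

A: The harmonic treatment gives a barrier of 35.6 kcal/mol in free energy (harmonic, 1 atm) above the reactant at its lowest located minimum at ωB97M-V/def2-TZVP//B3LYP-D3(BJ)/def2-SVP in the gas phase. Going from electronic energy to free energy (harmonic, 1 atm) at B3LYP-D3(BJ)/def2-SVP in the gas phase moves the barrier, counted from the reactant at its lowest located minimum, by 1.0 kcal/mol, which counts as about the same.

B: And the low modes?

A: They give a barrier of 35.3 kcal/mol in free energy (low modes after Grimme, 1 atm) above the reactant at its lowest located minimum at ωB97M-V/def2-TZVP//B3LYP-D3(BJ)/def2-SVP in the gas phase.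

B: The standard state?

A: Switching it gives a barrier of 35.6 kcal/mol in free energy (harmonic, 1 M) above the reactant at its lowest located minimum at ωB97M-V/def2-TZVP//B3LYP-D3(BJ)/def2-SVP in the gas phase, beside a barrier of 35.3 kcal/mol in free energy (low modes after Grimme, 1 M) above the reactant at its lowest located minimum at ωB97M-V/def2-TZVP//B3LYP-D3(BJ)/def2-SVP in the gas phase.

B: Where else can the count start?

A: The path has a starting point of its own, its end on the reactant side. From there the calculation has a barrier of 36.2 kcal/mol in electronic energy above the minimum at the reactant end of the path at ωB97M-V/def2-TZVP//B3LYP-D3(BJ)/def2-SVP in the gas phase.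

B: And where does the step lead?

A: The path shows a reaction energy in electronic energy between the minima at the two ends of the path at ωB97M-V/def2-TZVP//B3LYP-D3(BJ)/def2-SVP in the gas phase that comes to -6.4 kcal/mol. The geometry method has a reaction energy in electronic energy between the minima at the two ends of the path at B3LYP-D3(BJ)/def2-SVP in the gas phase that comes to -6.9 kcal/mol. The calculation closes with a reaction energy in electronic energy between the separate, relaxed molecules of the two sides at ωB97M-V/def2-TZVP//B3LYP-D3(BJ)/def2-SVP in the gas phase that comes to -3.7 kcal/mol. The blind forecast of -8.0 kcal/mol for the reaction energy in electronic energy between the separate, relaxed molecules of the two sides at ωB97M-V/def2-TZVP//B3LYP-D3(BJ)/def2-SVP in the gas phase came out 4.3 kcal/mol too low.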